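Which bonds have to be made in `C=C/[CH:8]=[N+:9](/C)[O-:7].C[C:4](C)=[CH:6]OC(F)(F)F>>C=C[C@H:8]1[N:9](C)[O:7][C:4](C)(C)[C@@H:6]1OC(F)(F)F`? Two new bonds form: C8-C6 and O7-C4. In the same step C8-N9 drops to a single bond and C6-C4 drops to a single bond.

As drawn, from left to right, this step is a 1,3-dipolar cycloaddition of a nitrone to an alkene.

Which atoms carry what? On the first molecule, C8 bears the vinyl group, N9 bears a methyl group and the positive formal charge, and O7 bears the negative formal charge. On the second molecule, C4 bears two methyl groups and C6 bears the trifluoromethoxy group. The product `C=C[C@@H:8]1[C@@H:6](OC(F)(F)F)[C:4](C)(C)[O:7][N:9]1C` has a ring of five atoms, running C8, N9, O7, C4, C6, and the vinyl group and the trifluoromethoxy group stand on neighbouring ring carbons.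

What does the saddle point look like? There the reacting atoms form a ring of five atoms, and the arrangement is endo, with the trifluoromethoxy group as the reference group.

Where do the geometries come from? The saddle point and the minima on both sides were optimised at one level, and every other level below is a single point on those geometries. The level is B3LYP-D3(BJ)/def2-SVP in the gas phase, the energies are given in electronic energy and a barrier is counted from the separated molecules, unless something else is named.

How high is the barrier, and what does each single point give on the same structures? The optimisation level itself gives an 11.4 kcal/mol barrier in electronic energy above the separated molecules at B3LYP-D3(BJ)/def2-SVP in the gas phase. The first single point brings a 22.3 kcal/mol barrier in electronic energy above the separated molecules at B3LYP/def2-SVP//B3LYP-D3(BJ)/def2-SVP in the gas phase. Another level brings a 14.0 kcal/mol barrier in electronic energy above the separated molecules at M06-2X/6-311+G(d,p)//B3LYP-D3(BJ)/def2-SVP in the gas phase. Next comes a 16.3 kcal/mol barrier in electronic energy above the separated molecules at PBE0-D3(BJ)/def2-TZVP//B3LYP-D3(BJ)/def2-SVP in the gas phase. Two single points remain, and they differ in basis set alone. One has a 15.7 kcal/mol barrier in electronic energy above the separated molecules at ωB97X-D/6-311+G(d,p)//B3LYP-D3(BJ)/def2-SVP in the gas phase. The other has an 18.9 kcal/mol barrier in electronic energy above the separated molecules at ωB97X-D/def2-TZVP//B3LYP-D3(BJ)/def2-SVP in the gas phase.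

What about the two ends of the step? The optimisation level gives a reaction energy that comes to -26.2 kcal/mol in electronic energy between the separate, relaxed molecules of the two sides at B3LYP-D3(BJ)/def2-SVP in the gas phase. The next three levels give a reaction energy that comes to -17.3 kcal/mol in electronic energy between the separate, relaxed molecules of the two sides at B3LYP/def2-SVP//B3LYP-D3(BJ)/def2-SVP in the gas phase, a reaction energy that comes to -33.5 kcal/mol in electronic energy between the separate, relaxed molecules of the two sides at M06-2X/6-311+G(d,p)//B3LYP-D3(BJ)/def2-SVP in the gas phase and a reaction energy that comes to -27.0 kcal/mol in electronic energy between the separate, relaxed molecules of the two sides at PBE0-D3(BJ)/def2-TZVP//B3LYP-D3(BJ)/def2-SVP in the gas phase. The final pair gives a reaction energy that comes to -30.4 kcal/mol in electronic energy between the separate, relaxed molecules of the two sides at ωB97X-D/6-311+G(d,p)//B3LYP-D3(BJ)/def2-SVP in the gas phase and a reaction energy that comes to -27.7 kcal/mol in electronic energy between the separate, relaxed molecules of the two sides at ωB97X-D/def2-TZVP//B3LYP-D3(BJ)/def2-SVP in the gas phase.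

How far does each barrier stand from the one at the optimisation level? At B3LYP-D3(BJ)/def2-SVP, in electronic energy, the D3(BJ) dispersion term lowers the barrier, counted from the separated molecules, by 10.9 kcal/mol. Turning to the remaining levels in the same order, with B3LYP-D3(BJ)/def2-SVP as the reference, M06-2X/6-311+G(d,p)//B3LYP-D3(BJ)/def2-SVP gives a barrier, counted from the separated molecules, that is 2.6 kcal/mol higher, in electronic energy in the gas phase. Next, with B3LYP-D3(BJ)/def2-SVP as the reference, PBE0-D3(BJ)/def2-TZVP//B3LYP-D3(BJ)/def2-SVP gives a barrier, counted from the separated molecules, that is 4.9 kcal/mol higher, in electronic energy in the gas phase. For the first of the final pair, with B3LYP-D3(BJ)/def2-SVP as the reference, ωB97X-D/6-311+G(d,p)//B3LYP-D3(BJ)/def2-SVP gives a barrier, counted from the separated molecules, that is 4.3 kcal/mol higher, in electronic energy in the gas phase. For its partner, with B3LYP-D3(BJ)/def2-SVP as the reference, ωB97X-D/def2-TZVP//B3LYP-D3(BJ)/def2-SVP gives a barrier, counted from the separated molecules, that is 7.5 kcal/mol higher, in electronic energy in the gas phase.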